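`FC(c1c(ccc(N2[C@H](CN([C@@H](C2)C)C(=O)N(c2[c:5]cc[n+](c2)[O-])C[CH:1]=[CH2:8])C)c1)C#N)(F)F`

What does it cost to bring C5 onto C1? I look at the drawing: `FC(c1c(ccc(N2[C@H](CN([C@@H](C2)C)C(=O)N(c2[c:5]cc[n+](c2)[O-])C[CH:1]=[CH2:8])C)c1)C#N)(F)F>>N#Cc1ccc(N2C[C@H](N(C[C@@H]2C)C(=O)N2c3[c:5]([C@@H:1]([CH2:8])C2)cc[n+](c3)[O-])C)cc1C(F)(F)F`. The drawing shows a five-membered ring closure by an aryl radical on an allyl group.

I list the bonds. C1-C5 forms. C8-C1 becomes single. Nothing is drawn as breaking.

Now the neighbours. In the reactant, C5 carries the unpaired electron. It belongs to a six-membered ring with a formally positive nitrogen, and that nitrogen bears a formally negative oxygen. The ring carbon next to C5 holds the urea nitrogen. That nitrogen carries the allyl group. C1 is the inner alkene carbon of this group, and C8 is its terminal methylene. The urea carbonyl also holds a dimethyl-substituted piperazine ring, and that ring bears an aryl group with cyano and trifluoromethyl substituents. In the product, C8 carries the unpaired electron, and C1 bears C8 as a side arm on the new ring.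

Two questions are open. How far apart are C1 and C5 in the transition state? Has C8-C1 stretched there?

The transition state has a C1-C5 distance of 2.32 Å in the transition structure and C8-C1 at 1.34 Å at the saddle. The open chain has a C8-C1 distance of 1.33 Å at the reactant end of the path. The closed ring has C1-C5 at 1.51 Å at the path's product end and C8-C1 at 1.48 Å at the path's end.

Now I need energies: numbers mean gas-phase free energy (Grimme's treatment of low modes, at 298 K and 1 atm), measured from the minimum at the start of the path. Both energies and geometries were produced by OrbMol v2, which is a neural network potential. The ring closure has a 1.4 kcal/mol barrier. And where does the step land? I find a reaction energy that comes to -35.3 kcal/mol between the two end minima. The path began from a single starting conformer. The potential imitates ωB97M-V in def2-TZVPD.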